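`[Ni:5]([CH2:6][CH2:1]c1c(N2C([C@H](N(C2=S)CC)c2ccccc2)=O)c(Cl)ccc1)([Cl:4])<-[P:2](C1CCCCC1)(C1CCCCC1)C1CCCCC1`

Both sides of this step keep P2 and Cl4 on Ni5, the cyclohexyl rings on P2, and the aryl ring on C1 with its chlorine and its sulfur-bearing ring. You asked what happens around the metal, and here is the step: `[Ni:5]([CH2:6][CH2:1]c1c(N2C([C@H](N(C2=S)CC)c2ccccc2)=O)c(Cl)ccc1)([Cl:4])<-[P:2](C1CCCCC1)(C1CCCCC1)C1CCCCC1>>[NiH:5]<-1(<-[CH2:6]=[CH:1]1c1cccc(c1N1C(=O)[C@H](N(CC)C1=S)c1ccccc1)Cl)([Cl:4])<-[P:2](C1CCCCC1)(C1CCCCC1)C1CCCCC1`

The step is the loss of a beta hydrogen from a nickel alkyl to the metal. As drawn, Ni5-H1 forms, and C1-H1 breaks; C1 joins Ni5 as part of the bound alkene. Both geometries and energies were obtained with OrbMol v2, a neural network potential. An arrow marks a ligand atom that lends electrons to the metal, and arrows from neighbouring carbons stand for one side-on hold. In the starting complex Ni5 bears tricyclohexylphosphine and chloride. It is not drawn, but at the start H1 and C1 are already held by Ni5, an agostic contact. The complex was taken as a singlet throughout. This is a single step of the cycle, from a complex taken as already formed. At the start C6 stands across Ni5 from P2, at the end the former H1 from Cl4; rearranged forms were left out.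

The forecaster saw the drawing, the kind of step, the method and a note on the starting form, and no number. The forecaster reasoned that the start was already a square-planar nickel alkyl held by a side-on contact, with H1 on the metal, and that only the stretching of C1-H1 remained, which pointed to a small barrier. It judged chloride a weak partner for the site opposite, a site that suited a strong hydride, and that favoured moving H1 onto Ni5. The electron-rich, bulky phosphine, in its view, made the metal less hungry for the agostic contact and crowded the centre, which favoured a compact hydride with a side-on alkene. It mistakenly took the aryl ring on C1 to have both ortho positions filled, though only one is, and so pictured the ring twisting out of the plane, giving limited help to the developing double bond and slight help to the partial positive charge at C1. Nickel holds hydride and alkene only moderately and the strong agostic start was lost, so it placed the product a little uphill. It therefore looked for a late saddle point near the product in energy, with a small reverse barrier and Ni5-H1 almost fully formed.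

Now read the lengths along the path. C1-H1 is 1.23 Å in the starting form. Ni5-C1 is 2.10 Å in the starting form. Ni5-H1 is 1.59 Å in the starting form, 1.43 Å at the top of the barrier and 1.43 Å in the final form. On that bond, the guess for Ni5-H1 at the saddle, 1.47 Å, lay 0.04 Å too long. The saddle-point length of C1-H1 is left out, as the method fixes it less well. Ni5-C6 moves from 1.89 Å in the starting form to 2.01 Å at the top of the barrier. Ni5-P2 goes from 2.28 Å through 2.20 Å at the top of the barrier to 2.15 Å. C6-C1 passes from 1.47 Å through 1.39 Å at the top of the barrier to 1.36 Å. Ni5-Cl4 is 2.24 Å at the top of the barrier, against 2.19 Å in the starting form and 2.26 Å in the final form.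

Now the energies. OrbMol v2 was fitted to ωB97M-V/def2-TZVPD; a small network trained at this level on similar steps corrected its electronic energies. The electronic energies hold no zero-point energy, and a hydrogen moves in this step. Gas-phase electronic energy is meant, counted from the starting minimum. The path climbs to a saddle point 2.5 kcal/mol above the start. The barrier is that of a single initial conformer. The step ends 1.5 kcal/mol above its start. One barrier of the step, forward or back, lies near the method's error. With zero-point energy the reverse barrier lies under one kcal/mol. The guess of 6.5 kcal/mol for the barrier ended up 4.0 kcal/mol too high. On end minus start the forecaster named 3.5 kcal/mol, which is 2.0 kcal/mol too high.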